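Bonds to make and break, from `CC[C:4]#[N+:1][CH-:8]/[C:7](C)=[N:9]/c1cccnc1>>CC[c:4]1[n:1][cH:8][c:7](C)[n:9]1-c1cccnc1`: C4-N9 forms, and that is the one change of connection in the drawing. As drawn, from left to right, this step is a ring closure of a C-imidoyl nitrile ylide to an imidazole.

The reactant first. C4 carries an ethyl group and is triple-bonded to N1, which bears the formal plus charge. N1 is joined to C8, a carbon with one hydrogen and the formal minus charge. C8 is joined to C7, which carries a methyl group and is double-bonded to N9. N9 carries a pyridine ring, attached through one of its ring carbons. Read along the chain, the atoms run C4, N1, C8, C7, N9, with C4 and N9 at the two ends.

The new C4-N9 bond closes this chain into a five-membered ring, the imidazole, and the product carries no formal charge. Written with alternating bonds, the ring has C4-N1 as a double bond; C8-C7 rises to a double bond, and C7-N9 drops to a single bond. N1 ends up with two ring neighbours and no substituent. C4 now bears N1, N9 and the ethyl group, and N9 bears C4, C7 and the pyridine ring.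

In the steps of this class one molecule passes through the saddle point; either barrier is a height above the reactant at its lowest located minimum; energies, harmonic frequencies and geometries are from B3LYP-D3(BJ)/def2-SVP, the gas ideal, 1 atm, 298.15 K. Zero-point energy, thermal enthalpy and entropy all change on the way up; the first two changes, and minus the temperature times the third, make the electronic barrier a free energy of activation. A barrier of 2.0 kcal/mol in free energy stands beside this step's electronic barrier of 1.2 kcal/mol: the correction is +0.8 kcal/mol. The entropy term alone comes to +1.5 kcal/mol: a single molecule keeps its translation and nearly all its rotation on the way to the saddle point. +0.6 kcal/mol is the median correction over 77 of the class's steps, and +0.1 kcal/mol to +1.2 kcal/mol holds four in five of them; the step told here lies inside that range. The rule to carry over: electronic barrier plus 0.6 kcal/mol gives the barrier in free energy, within 0.6 kcal/mol for at least four in five counted steps. The rule's answer for this step is 1.8 kcal/mol, the calculated barrier 2.0 kcal/mol; they part by 0.2 kcal/mol: inside the margin.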